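Take a look at what sits on the reacting atoms in `FC(F)(F)[C:4]([CH:2]=[CH2:7])=[CH2:8].C/[N:3]=[CH:5]/c1ccncc1>>C[N:3]1[CH2:8][C:4](C(F)(F)F)=[CH:2][CH2:7][C@@H:5]1c1ccncc1`. In the molecule on the left, C4 carries the trifluoromethyl group and is bonded to C2 and to the methylene end C8, while C2 is bonded to the methylene end C7. In the molecule on the right, N3 carries a methyl group and C5 carries a pyridine ring, and N3 and C5 are joined by a double bond. What has to change? Two bonds form, C7-C5 and C8-N3, and the product has a ring of six atoms. C2-C4 rises to a double bond. C7-C2 drops to a single bond, C4-C8 drops to a single bond, and C5-N3 drops to a single bond. The step drawn here, read from left to right, is a hetero-Diels-Alder reaction of a diene with a heterodienophile.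

So how high is the barrier of this step? And when you quote it, which number do you mean? The level is ωB97M-V/def2-TZVP//B3LYP-D3(BJ)/def2-SVP in the gas phase, the energies are given in electronic energy and a barrier is counted from the separated molecules, unless something else is named. The transition state computed for this step is the endo one; the exo one lies lower in energy. The calculation gives a barrier of 20.8 kcal/mol at ωB97M-V/def2-TZVP//B3LYP-D3(BJ)/def2-SVP in the gas phase, in electronic energy, above the separated molecules.

Now go through the kinds of energy, one at a time. Zero-point energy comes next, and you get a barrier of 22.3 kcal/mol at ωB97M-V/def2-TZVP//B3LYP-D3(BJ)/def2-SVP in the gas phase, in electronic energy with zero-point energy, above the separated molecules. What about enthalpy? There you find a barrier of 21.7 kcal/mol at ωB97M-V/def2-TZVP//B3LYP-D3(BJ)/def2-SVP in the gas phase, in enthalpy, above the separated molecules. And free energy? Here you arrive at a barrier of 36.3 kcal/mol at ωB97M-V/def2-TZVP//B3LYP-D3(BJ)/def2-SVP in the gas phase, in free energy (harmonic, 1 atm), above the separated molecules. Treat the low modes after Grimme, and the value is a barrier of 37.0 kcal/mol at ωB97M-V/def2-TZVP//B3LYP-D3(BJ)/def2-SVP in the gas phase, in free energy (low modes after Grimme, 1 atm), above the separated molecules.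

One term needs a definition. For dissolved molecules, the standard state of a free energy is the fixed concentration at which every species is taken to stand. Switch the standard state, and the harmonic treatment gives a barrier of 34.4 kcal/mol at ωB97M-V/def2-TZVP//B3LYP-D3(BJ)/def2-SVP in the gas phase, in free energy (harmonic, 1 M), above the separated molecules. With the same switch, the low modes after Grimme give a barrier of 35.1 kcal/mol at ωB97M-V/def2-TZVP//B3LYP-D3(BJ)/def2-SVP in the gas phase, in free energy (low modes after Grimme, 1 M), above the separated molecules.

Now keep the structures and change the method. Level after level on the same structures (the saddle point and the minima on both sides, from B3LYP-D3(BJ)/def2-SVP), the barrier in electronic energy above the separated molecules in the gas phase reads 13.0 kcal/mol at B3LYP-D3(BJ)/def2-SVP, 14.2 kcal/mol at B3LYP-D3(BJ)/6-31G(d), 19.0 kcal/mol at ωB97X-D/6-311+G(d,p) and 20.8 kcal/mol at ωB97M-V/def2-TZVP. Take the first comparison: from B3LYP-D3(BJ)/def2-SVP to B3LYP-D3(BJ)/6-31G(d)//B3LYP-D3(BJ)/def2-SVP the barrier, counted from the separated molecules, rises by 1.2 kcal/mol; both barriers are in electronic energy in the gas phase. Take the second: from B3LYP-D3(BJ)/def2-SVP to ωB97X-D/6-311+G(d,p)//B3LYP-D3(BJ)/def2-SVP the barrier, counted from the separated molecules, rises by 6.0 kcal/mol; both barriers are in electronic energy in the gas phase.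

And what does a continuum around the molecules do? For toluene, the barrier, counted from the separated molecules, moves by 0.2 kcal/mol on the way from the gas phase into a conductor-like polarizable continuum model of toluene, at B3LYP-D3(BJ)/def2-SVP, in electronic energy: the two values count as about the same. The second model of toluene has this effect: the barrier, counted from the separated molecules, moves by 0.3 kcal/mol on the way from the gas phase into the SMD (solvation model based on density) continuum model of toluene, at B3LYP-D3(BJ)/def2-SVP, in electronic energy: the two values count as about the same. Turn to acetonitrile: the barrier, counted from the separated molecules, moves by 0.5 kcal/mol on the way from the gas phase into a conductor-like polarizable continuum model of acetonitrile, at B3LYP-D3(BJ)/def2-SVP, in electronic energy: the two values count as about the same. The second model of acetonitrile has this effect: the barrier, counted from the separated molecules, falls by 1.5 kcal/mol on the way from the gas phase into the SMD (solvation model based on density) continuum model of acetonitrile, at B3LYP-D3(BJ)/def2-SVP, in electronic energy.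

Where does the step lead? The path has a reaction energy of -24.5 kcal/mol at B3LYP-D3(BJ)/def2-SVP in the gas phase, in electronic energy, between the minima at the two ends of the path. The step has a reaction energy of -26.4 kcal/mol at ωB97M-V/def2-TZVP//B3LYP-D3(BJ)/def2-SVP in the gas phase, in electronic energy, between the minima at the two ends of the path.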